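`CC(=O)[N-:5][N+:2](C)=[CH2:6].c1csc([C:9]#[CH:7])c1>>CC(=O)[N:5]1[N:2](C)[CH2:6][CH:7]=[C:9]1c1cccs1`

`CC(=O)[N-:5][N+:2](C)=[CH2:6].C[C:9]#[CH:7]>>CC(=O)[N:5]1[N:2](C)[CH2:6][CH:7]=[C:9]1C`

As drawn, from left to right, either reaction is a 1,3-dipolar cycloaddition of an azomethine imine to an alkyne.

Same in both the 2-thienyl member and the methyl member: the azomethine imine, with an acetyl group on N5, which carries the formal negative charge. N2 carries the formal positive charge and a methyl group, and it is double-bonded to the methylene carbon C6. Same too: the alkyne is terminal, with a hydrogen on C7 and the varied group on C9. Two bonds form in each reaction, C6-C7 and N5-C9. No pair of atoms comes apart. C6-N2 drops to a single bond, and the C7-C9 triple bond ends as a double bond. The formal charges on N2 and N5 are gone in the product.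

The one group that is changed stands on C9, an atom that gains a bond: in the 2-thienyl member a thiophene ring joined through its carbon next to sulfur, in the methyl member a methyl group. Each product is a five-membered ring with two neighbouring nitrogens and one carbon-carbon double bond. Round the ring the atoms run N5, N2, C6, C7, C9. N5 keeps its acetyl group, N2 its methyl group, and the varied group stays on the ring carbon C9, bonded to N5.

One set of geometries, from B3LYP-D3(BJ)/def2-SVP, serves both kinds of energy, and the harmonic frequencies come from there too; gaps of 1.0 kcal/mol or less are left uncalled; a barrier means, for both members, the height above the separated molecules; the barriers are given at B3LYP-D3(BJ)/def2-SVP, in the gas phase, all of them; 298.15 K and 1 atm, ideal gas, are the conditions of the free energies; from two separated molecules a barrier in free energy also counts the free motion that is lost when the two move as one at the saddle point, which the electronic energy leaves out.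

In electronic energy one finds a barrier of 5.5 kcal/mol for the 2-thienyl member and of 8.8 kcal/mol for the methyl member; between the two lies a gap of 3.3 kcal/mol, the 2-thienyl member being the lower.

In free energy the calculation gives 18.8 kcal/mol for the 2-thienyl member and 21.7 kcal/mol for the methyl member, a gap of 2.9 kcal/mol with the 2-thienyl member as the lower.

The change from electronic energy to free energy moves the 2-thienyl member's barrier by +13.3 kcal/mol and the methyl member's by +12.9 kcal/mol; the gap between the two, counted as the methyl member's barrier less the 2-thienyl member's, changes from +3.3 kcal/mol to +2.9 kcal/mol, by 0.4 kcal/mol.

Taking the counted pairs of the class together, 150 pairs of 171 reactions, the sizes of the moves have these medians: 13.8 kcal/mol for a barrier, 0.6 kcal/mol for a gap; for eight of ten gaps the move is 1.0 kcal/mol or less; taken over the 104 pairs whose gap is called in electronic energy: the same order in free energy in 91, the other order in none, too close to call in 13; the class's count takes in this pair too.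

With a further pair of the class in view, take the gap in electronic energy as the estimate of the gap in free energy, usually to within 1.0 kcal/mol; against a gap's 0.6 kcal/mol, a barrier's own median move is 13.8 kcal/mol: twice as much or more; these numbers leave aside how near the harmonic treatment comes to the truth.

Here the gap moves by 0.4 kcal/mol, which is within the allowance of 1.0 kcal/mol; the pair's order holds: the 2-thienyl member has the lower barrier in electronic energy and in free energy.

How often such an estimate holds was counted on some computed cases of the class; for further cases it may hold less often.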